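`C[Si](C)(C)C[C:7]1=[C:8](Cl)[C:3](=[O:2])[C:1](=[O:5])[N:9]1C>>C[Si](C)(C)C/[C:7](=[N:9]\C)[C:8](Cl)=[C:3]=[O:2].[C-:1]#[O+:5]`

`COC(=O)c1ccc([C:7]2=[C:8](Cl)[C:3](=O)[C:1](=[O:5])[N:9]2C)cc1>>COC(=O)c1ccc(/[C:7]([C:8](Cl)=[C:3]=O)=[N:9]\C)cc1.[C-:1]#[O+:5]`

The two reactions drawn here belong to one class: read from left to right, each is a loss of carbon monoxide from a pyrrole-2,3-dione to an imidoylketene.

The single change between the two structures is the group on C7. In the (trimethylsilyl)methyl member this group is a methylene carbon bearing a trimethylsilyl group, and in the 4-(methoxycarbonyl)phenyl member it is a benzene ring bearing a methyl ester para to C7. The rest of the drawing is common to both members. Each reactant has a five-membered ring of one nitrogen atom and four carbon atoms. The ring runs N9, C1, C3, C8, C7 and back to N9. N9 carries a methyl group, C8 carries a chlorine atom, and C7 and C8 share the ring's double bond. C3 and C1 are adjacent carbonyl carbons, and the oxygen on C1 is O5. In the drawn reaction, N9-C1 and C1-C3 break, and these are the two ring bonds at C1. In the same step, N9-C7 rises to a double bond, C8-C7 drops to a single bond, C3-C8 rises to a double bond and C1-O5 rises to a triple bond. The varied group stands on C7, an atom with no breaking bond of its own. C7 is bonded to N9, one end of the breaking N9-C1 bond. The products are an open-chain imidoylketene and carbon monoxide, the latter made up of C1 and O5. In the imidoylketene, C7 holds the varied group and is double-bonded to the methyl-bearing N9, and C8 holds the chlorine atom and is double-bonded to the ketene carbon C3.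

The zero of both barriers is the reactant at its lowest located minimum; the geometries come from B3LYP-D3(BJ)/def2-SVP for both levels; a gap is called only where it is larger than 1.0 kcal/mol; the barriers are told in electronic energy, in the gas phase.

For the (trimethylsilyl)methyl member the barrier at B3LYP/def2-SVP is 52.5 kcal/mol, for the 4-(methoxycarbonyl)phenyl member it is 51.0 kcal/mol; between the two lies a gap of 1.5 kcal/mol, the 4-(methoxycarbonyl)phenyl member being the lower.

The (trimethylsilyl)methyl member's barrier stands at 51.7 kcal/mol and the 4-(methoxycarbonyl)phenyl member's at 50.4 kcal/mol at B3LYP-D3(BJ)/def2-SVP: the 4-(methoxycarbonyl)phenyl member has the lower one, by 1.3 kcal/mol.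

Set against B3LYP/def2-SVP, B3LYP-D3(BJ)/def2-SVP moves the (trimethylsilyl)methyl member's barrier by -0.8 kcal/mol and the 4-(methoxycarbonyl)phenyl member's by -0.6 kcal/mol; the gap between the two, counted as the 4-(methoxycarbonyl)phenyl member's barrier less the (trimethylsilyl)methyl member's, changes from -1.5 kcal/mol to -1.3 kcal/mol, by 0.2 kcal/mol.

Taking the counted pairs of the class together, 202 pairs of 139 reactions, the sizes of the moves have these medians: 0.6 kcal/mol for a barrier, 0.2 kcal/mol for a gap; for eight of ten gaps the move is 0.3 kcal/mol or less; among the 143 pairs with a called gap at B3LYP/def2-SVP the order is the same at B3LYP-D3(BJ)/def2-SVP for 136, the other way round for none and too close to call for 7; the count holds this pair too.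

If a further pair of this class is in question, take the gap at B3LYP/def2-SVP as the estimate of the gap at B3LYP-D3(BJ)/def2-SVP, usually to within 0.3 kcal/mol; against a gap's 0.2 kcal/mol, a barrier's own median move is 0.6 kcal/mol: twice as much or more; the 0.3 kcal/mol comes from the spread of the gaps' moves and holds nothing of the error of either level.

The gap of this pair moves by 0.2 kcal/mol, which lies within the 0.3 kcal/mol of eight in ten; the 4-(methoxycarbonyl)phenyl member has the lower barrier at B3LYP/def2-SVP and at B3LYP-D3(BJ)/def2-SVP alike: the order holds.

How often such an estimate holds was counted on some computed cases of the class; for further cases it may hold less often.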